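The case under review is `C1CC[S:1]C1.C[S+:8](C)[CH3:4]>>C1CC[S+:1]([CH3:4])C1.C[S:8]C`. The forecaster reasoned from these structures alone that a methyl group would pass between two sulfur atoms. As drawn, from left to right, this step is a bimolecular transfer of an alkyl group from an onium salt to a sulfide. Partner A is `C1CC[S:1]C1`, which bears S1, and partner B is `C[S+:8](C)[CH3:4]`, which bears C4 and S8. Partner A is a ring of five atoms with one sulfur in it, and partner B has three methyl groups on a positively charged sulfur. C4 is the carbon of one of those methyl groups. S1-C4 forms and C4-S8 breaks. On the right of the arrow, S1 bears the positive charge in `C[S+]1CCCC1`, and S8 stands in the neutral `CSC`.

On the height of the barrier, the forecaster reasoned that sulfur would be a soft, polarizable nucleophile and also a good leaving group. It argued that this should keep the barrier in check. It also thought that bringing the two partners together in a bimolecular step should add an entropic cost to the free energy. The forecaster concluded with a single figure for the barrier from these two considerations.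

The forecaster reasoned that the charge would simply be relayed from one sulfur to the other, and that the medium should stabilise both sides about equally. It judged the step to be nearly symmetric in electronic character and in thermodynamics. A transition state of that kind should be central, with the two carbon-sulfur distances nearly equal. Each partial bond was thought to be a normal carbon-sulfur single bond stretched by a like amount. The forecaster thought that the ring might ease access to sulfur by tying back its alkyl groups. It judged that the ring sulfide would be slightly the stronger nucleophile, and that S1-C4 should stand a touch longer than C4-S8.

Turning to the calculation, the path has a single stage. How high is that path? Energies in this discussion follow one convention: unless something else is named, barriers are counted from the separated molecules and given in free energy (low modes after Grimme, 1 M), in a conductor-like polarizable continuum model of acetonitrile, at B3LYP-D3(BJ)/def2-TZVP//B3LYP-D3(BJ)/ma-def2-SVP (with p functions on hydrogen); the geometries were optimised in that medium too. The calculation arrives at a barrier of 27.0 kcal/mol above the separated molecules, in free energy (low modes after Grimme, 1 M) at B3LYP-D3(BJ)/def2-TZVP//B3LYP-D3(BJ)/ma-def2-SVP (with p functions on hydrogen) in a conductor-like polarizable continuum model of acetonitrile. The blind forecast of 22.0 kcal/mol for the barrier in free energy (low modes after Grimme, 1 M) above the separated molecules at B3LYP-D3(BJ)/def2-TZVP//B3LYP-D3(BJ)/ma-def2-SVP (with p functions on hydrogen) in a conductor-like polarizable continuum model of acetonitrile was 5.0 kcal/mol too low. The overall balance of the step is a reaction energy that comes to -0.7 kcal/mol between the separate, relaxed molecules of the two sides, in free energy (low modes after Grimme, 1 M) at B3LYP-D3(BJ)/def2-TZVP//B3LYP-D3(BJ)/ma-def2-SVP (with p functions on hydrogen) in a conductor-like polarizable continuum model of acetonitrile. The frontier orbitals of the two partners can be paired in two ways. The gap from the HOMO of partner B to the LUMO of partner A at B3LYP-D3(BJ)/ma-def2-SVP (with p functions on hydrogen), 9.7 eV, is larger than the gap from the HOMO of partner A to the LUMO of partner B at B3LYP-D3(BJ)/ma-def2-SVP (with p functions on hydrogen), 5.9 eV.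

The geometry of the saddle point is the next question. The two ends of the path give the scale, with C4-S8 measuring 1.81 Å at the reactant end of the path and S1-C4 measuring 1.81 Å at the product end of the path. The optimised structure has S1-C4 measuring 2.37 Å at the transition state. The forecast of 2.36 Å for S1-C4 was 0.01 Å too short, which counts as a hit. For the second bond, the same structure has C4-S8 measuring 2.37 Å. The forecast of 2.32 Å for C4-S8 was 0.05 Å too short, which counts as a hit. The arrangement of the three atoms S1, C4 and S8 is given by an angle S1-C4-S8 of 179° at the transition state.

What of the electrons in this structure? For this part of the discussion, by bond order is meant the Wiberg bond order in the IAO basis, by charge the IAO charge, at B3LYP-D3(BJ)/ma-def2-SVP (with p functions on hydrogen). The sulfur of partner B passes from 0.76 e on S8 at the reactant end of the path to 0.34 e on S8 at the transition state. The ring sulfur passes from -0.03 e on S1 at the reactant end of the path to 0.26 e on S1 at the transition state. The carbon in transit passes from -0.48 e on C4 at the reactant end of the path to -0.34 e on C4 at the transition state. For the two molecules, partner A has given up 0.39 e of charge at the transition state, and partner B has taken up 0.39 e of charge at the transition state.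

The two changing bonds carry a bond order of 0.46 for S1-C4 at the transition state and a bond order of 0.46 for C4-S8. Set against the ends of the path, S1-C4 has covered 46% of the way to its product bond order, and C4-S8 has covered 55% of the way to its product bond order. On average the two forming and breaking bonds stand at 50% of their change in bond order. On its position along the path, the blind forecast that the transition state would be central holds: this is a central transition state.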